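`C[O:9][CH:7](C=O)[NH:5][CH2:6]C`

C6-O9 to make, C6-N5 and O9-C7 to break: that is the task you face in this step, `C[O:9][CH:7](C=O)[NH:5][CH2:6]C>>[H]/[N:5]=[CH:7]\C=O.C[O:9][CH2:6]C`. By its class are meant the steps of two public data sets, computed anew, that share its pattern of bonds formed, broken and changed in order between the same elements.

So what is the molecule you start from? The reactant, `C[CH2:6][NH:5][CH:7](C=O)[O:9]C`, is an open chain, and the place to look is C7. Four different things sit on that carbon: a hydrogen, a formyl group, the oxygen O9 and the nitrogen N5. What does O9 carry? A methyl group, and besides that just its bond to C7. And N5? One hydrogen and the methylene carbon C6, which in turn bears a methyl group. You can read N5 as the nitrogen of a secondary amine with an ethyl group on it, and O9 as the oxygen of a methoxy group.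

Which atoms take part, then? Four of them: N5, C6, C7 and O9. The formyl group, both methyl groups and the hydrogens on C6, C7 and N5 stay as they are in the drawing. Is there a formal charge anywhere? None, on either side of the arrow. At the saddle point, these four reacting atoms form a ring of four atoms.

What comes out? One molecule becomes two neutral ones. One is the imine `[H]/[N:5]=[CH:7]\C=O`, where C7-N5 rises to a double bond: C7 now bears its hydrogen, the formyl group and the doubly bound nitrogen, and N5 bears one hydrogen. The other is the ether `C[CH2:6][O:9]C`, ethyl methyl ether, with the new C6-O9 bond: O9 now links the methyl group to the ethyl group.

Barriers from the minimum at the reactant end of the path, in electronic energy, in the gas phase, on geometries optimised at B3LYP-D3(BJ)/def2-SVP. 87.2 kcal/mol at B3LYP/def2-SVP, 85.7 kcal/mol at B3LYP-D3(BJ)/def2-SVP: this step's barrier moves by -1.5 kcal/mol between the two. In its class, 143 steps computed alike, the same change comes to -0.3 kcal/mol in the median and to between -1.0 kcal/mol and +0.3 kcal/mol in eight of ten: this step lies under the lower end of that span. A small median move, -0.3 kcal/mol: what counts on a next step of this class computed alike is the allowance, 0.7 kcal/mol around the barrier at B3LYP/def2-SVP with the median added: it held in eight of ten or more of these steps. For this step the sum did not come within the allowance: 86.9 kcal/mol, 1.2 kcal/mol from its barrier at B3LYP-D3(BJ)/def2-SVP; with nothing added the two barriers lie 1.5 kcal/mol apart; this step is one of the 143 steps counted.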